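Begin at the reactant end of the path, before any bond has started to change, and accept nothing that the structures do not show: `COC(=O)C[C:9]#[N+:1][S-:7].c1cc([CH:2]=[CH2:3])co1>>COC(=O)C[C:9]1=[N:1][S:7][CH2:3][C@@H:2]1c1ccoc1`. The step drawn here, read from left to right, is a 1,3-dipolar cycloaddition of a nitrile sulfide to an alkene.

Start with the left-hand molecule. C9 is joined to N1 by a triple bond, N1 bears a formal positive charge, and S7, bonded to N1, bears a formal negative charge. C9, N1 and S7 form a chain of three atoms, and its two outer atoms, C9 and S7, are the ones that receive new bonds. C9 also carries a methylene group, which leads on to the methyl ester. Now the right-hand molecule. C2 and C3 are joined by a double bond. C2 bears a five-membered ring with one oxygen atom in it, and C3 is a terminal methylene carbon.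

The right-hand side of the drawing settles what has to change. C9-C2 is a new bond and S7-C3 is a new bond, so two bonds form. C2-C3 drops to a single bond. C9-N1, drawn triple on the left, stands double on the right, and the formal charges on N1 and S7 are gone. The product as drawn holds two five-membered rings, the old one with its oxygen atom and a new one with nitrogen and sulfur in it. The ester chain stays on C9 and the oxygen ring stays on C2.

A drawing carries no distances and no energies, so those have to come from the calculation. Barriers are counted from the complex of the two partners; unless something else is named they are given in electronic energy, in the gas phase, at B3LYP-D3(BJ)/def2-SVP. Bond orders are Wiberg bond orders in the IAO basis.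

How far apart are C9 and C2, and S7 and C3, close to the reactant end of the stretch? At 4% of the stretch of the path in which the bonds change the electronic energy at B3LYP-D3(BJ)/def2-SVP in the gas phase is 7.0 kcal/mol above the complex of the two partners, with C9-C2 at 2.69 Å (bond order 0.04), S7-C3 at 2.93 Å (0.08).

C9 and S7 are the atoms to watch at the saddle point. Where does the transition state lie? The transition state lies at 39% of the stretch of the path in which the bonds change. Is that position early or late? Judged by how far the bond changes have come, the transition state is early. The path runs in one stage.

How high does the transition state stand? The climb comes out as a barrier of 13.2 kcal/mol in electronic energy above the complex of the two partners at B3LYP-D3(BJ)/def2-SVP in the gas phase, and a check comes out as a barrier of 15.3 kcal/mol in electronic energy above the complex of the two partners at ωB97M-V/def2-TZVP//B3LYP-D3(BJ)/def2-SVP in the gas phase.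

What lengths do C9-C2 and S7-C3 reach on the product side of the transition state? At 96% of the stretch of the path in which the bonds change the electronic energy at B3LYP-D3(BJ)/def2-SVP in the gas phase is 21.4 kcal/mol below the complex of the two partners, with C9-C2 at 1.59 Å (bond order 0.92), S7-C3 at 2.13 Å (0.88). The point at 96% of that stretch is not the path's end: its energy stands 11.9 kcal/mol above the minimum at the product end of the path. The calculation finds a reaction energy in electronic energy between the minima at the two ends of the path at B3LYP-D3(BJ)/def2-SVP in the gas phase that comes to -33.3 kcal/mol. On the same geometries the more reliable ωB97M-V/def2-TZVP gives this step a reaction energy of -43.8 kcal/mol.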